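How do the four ways of closing this diene and this aldehyde into a ring compare? Let us take it slowly, and start from the drawing.

The diene `C/[CH:2]=[CH:5]/[CH:3]=[CH2:4]` carries a methyl group on C2, and C4 at its other terminus is a bare methylene end. C5 and C3 in the middle bear hydrogen alone. The aldehyde `Fc1cccc(C[CH:8]=[O:7])c1` has O7 double-bonded to C8, and C8 bears one hydrogen and a benzyl group whose ring holds a fluorine.

Every path forms two bonds, and at the transition state the reacting atoms form a ring of six atoms. The fork lies in which terminus takes which end of the aldehyde. On the ortho paths, C2-C8 and C4-O7 form. On the meta paths, C4-C8 and C2-O7 form. Each pairing has an endo path and an exo path. The ortho pairing gives `C[C@@H]1C=CCO[C@@H]1Cc1cccc(F)c1` on the endo path and `C[C@H]1C=CCO[C@@H]1Cc1cccc(F)c1` on the exo path. The meta pairing gives `C[C@@H]1C=CC[C@H](Cc2cccc(F)c2)O1` on the endo path and `C[C@H]1C=CC[C@H](Cc2cccc(F)c2)O1` on the exo path.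

From these structures the forecaster reasoned that the methyl group on C2 would make C4 the most nucleophilic carbon of the diene. It reasoned that C8 would be the electrophilic end of the aldehyde. The forecaster argued that C4 should bond to C8 and that O7 should close onto C2. The forecaster expected that both ortho paths would sit above both meta paths. The forecaster thought that the exo arrangement would keep the benzyl group away from the diene. The forecaster expected that the exo meta path would have the lowest barrier and that the endo meta path would come close behind. The forecaster thought that the endo ortho path would put the benzyl group beside the methyl group on C2. The forecaster expected that this path would have the highest barrier and that the exo ortho path would come third.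

The level is ωB97M-V/def2-TZVP//B3LYP-D3(BJ)/def2-SVP in the gas phase, the energies are given in electronic energy and a barrier is counted from the separated molecules, unless something else is named. Now the four barriers. The blind forecast that the barriers would rise in the order the exo meta path, the endo meta path, the exo ortho path and the endo ortho path does not hold: in rising order of the barrier in electronic energy above the separated molecules at ωB97M-V/def2-TZVP//B3LYP-D3(BJ)/def2-SVP in the gas phase: the endo meta path, 20.4 kcal/mol, and the exo meta path, 21.2 kcal/mol, about the same; the endo ortho path, 24.4 kcal/mol; the exo ortho path, 26.2 kcal/mol.

Take the two meta paths side by side: the barrier in electronic energy above the separated molecules at ωB97M-V/def2-TZVP//B3LYP-D3(BJ)/def2-SVP in the gas phase of the exo meta path and that of the endo meta path lie 0.8 kcal/mol apart, which counts as about the same. The endo meta path and the exo meta path lie too close to name a winner. Staying with endo, the barrier in electronic energy above the separated molecules at ωB97M-V/def2-TZVP//B3LYP-D3(BJ)/def2-SVP in the gas phase of the endo meta path lies 4.0 kcal/mol below that of the endo ortho path. Across all four paths the calculation comes to a range of 5.8 kcal/mol between the lowest and the highest value of the barrier in electronic energy above the separated molecules at ωB97M-V/def2-TZVP//B3LYP-D3(BJ)/def2-SVP in the gas phase in the series.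

How far have the new bonds come at each transition state? By bond order is meant the Wiberg bond order in the IAO basis, at B3LYP-D3(BJ)/def2-SVP. The transition state is central in all four paths.

Begin with the ortho pairing. C2-C8 has made 48% of its change in bond order at the transition state of the endo ortho path, and C4-O7 has made 38% of its change in bond order. The exo partner reads in the same terms: C2-C8 has made 46% of its change in bond order at the transition state of the exo ortho path, and C4-O7 has made 39% of its change in bond order.

Then the meta pairing. C4-C8 has made 52% of its change in bond order at the transition state of the endo meta path, and C2-O7 has made 31% of its change in bond order. Put into one statement, at the transition state of the endo meta path, C2-O7 is less advanced than C4-C8. On the exo side, C4-C8 has made 48% of its change in bond order at the transition state of the exo meta path, and C2-O7 has made 33% of its change in bond order.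

How evenly do the two new bonds form on each path? In rising order of the synchronicity at the transition state: the endo meta path, 0.75; the exo meta path, 0.82; the endo ortho path, 0.88, and the exo ortho path, 0.92, about the same.

Turn now to the four products. In rising order of the reaction energy in electronic energy between the separate, relaxed molecules of the two sides at ωB97M-V/def2-TZVP//B3LYP-D3(BJ)/def2-SVP in the gas phase: the endo meta path, -30.0 kcal/mol, and the exo meta path, -29.1 kcal/mol, about the same; the exo ortho path, -26.9 kcal/mol, and the endo ortho path, -26.7 kcal/mol, about the same.

Does the reaction energy go along with the barrier here?

Among the four paths, in every pair that differs in both, the lower barrier in electronic energy above the separated molecules at ωB97M-V/def2-TZVP//B3LYP-D3(BJ)/def2-SVP in the gas phase goes with the lower reaction energy between the separate, relaxed molecules of the two sides; in one further pair the barrier differs though the reaction energy does not.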